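`CC(C)[C:2](=[O:3])[Si:9](C)(C)C`

A: Take C2 in `CC(C)[C:2](=[O:3])[Si:9](C)(C)C>>CC(C)[C:2][O:3][Si:9](C)(C)C`. It carries an isopropyl group, a double bond to O3 and Si9, and Si9 bears three methyl groups.

B: And on the right-hand side?

A: Si9, with its three methyl groups, sits on O3, and C2 keeps only the isopropyl group and O3. So Si9-O3 forms, Si9-C2 breaks and C2-O3 drops to a single bond.

B: The step drawn here, read from left to right, is a 1,2-shift of silicon from carbon to oxygen in an acylsilane.

A: Then the question is how high the saddle point between the two ends lies.

B: Which number do we call its barrier? Does it move when the kind of energy changes? And when the level changes on the same geometries?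

A: We need a convention for a start. Barriers are counted from the reactant at its lowest located minimum; unless something else is named they are given in electronic energy, in the gas phase, at ωB97M-V/def2-TZVP//B3LYP-D3(BJ)/def2-SVP. On that convention the calculation gives a barrier of 30.2 kcal/mol in electronic energy above the reactant at its lowest located minimum at ωB97M-V/def2-TZVP//B3LYP-D3(BJ)/def2-SVP in the gas phase.

B: Take the kinds of energy in turn, from that bare electronic energy. Where does zero-point energy put the step?

A: With it, the step has a barrier of 29.0 kcal/mol in electronic energy with zero-point energy above the reactant at its lowest located minimum at ωB97M-V/def2-TZVP//B3LYP-D3(BJ)/def2-SVP in the gas phase.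

B: Enthalpy next?

A: Yes, there the step has a barrier of 28.8 kcal/mol in enthalpy above the reactant at its lowest located minimum at ωB97M-V/def2-TZVP//B3LYP-D3(BJ)/def2-SVP in the gas phase.

B: And free energy, in its harmonic form?

A: That form gives a barrier of 28.8 kcal/mol in free energy (harmonic, 1 atm) above the reactant at its lowest located minimum at ωB97M-V/def2-TZVP//B3LYP-D3(BJ)/def2-SVP in the gas phase.

B: What is the treatment of low modes after Grimme?

A: Each vibration's entropy is placed between that of a harmonic oscillator and that of a free rotor, the softer vibrations sitting closer to the rotor, while zero-point energy and enthalpy stay harmonic. Treated that way, the step has a barrier of 29.1 kcal/mol in free energy (low modes after Grimme, 1 atm) above the reactant at its lowest located minimum at ωB97M-V/def2-TZVP//B3LYP-D3(BJ)/def2-SVP in the gas phase.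

B: And the standard state?

A: For the other standard state the harmonic treatment has a barrier of 28.8 kcal/mol in free energy (harmonic, 1 M) above the reactant at its lowest located minimum at ωB97M-V/def2-TZVP//B3LYP-D3(BJ)/def2-SVP in the gas phase. The low-mode treatment there has a barrier of 29.1 kcal/mol in free energy (low modes after Grimme, 1 M) above the reactant at its lowest located minimum at ωB97M-V/def2-TZVP//B3LYP-D3(BJ)/def2-SVP in the gas phase.

B: Now the same geometries at other levels. What does each give?

A: On the geometries optimised at B3LYP-D3(BJ)/def2-SVP, the saddle point's and those of the minima on both sides, the barrier in electronic energy above the reactant at its lowest located minimum in the gas phase comes to 37.6 kcal/mol at B3LYP-D3(BJ)/def2-SVP, 30.7 kcal/mol at M06-2X/def2-TZVP, 37.2 kcal/mol at ωB97X-D/6-311+G(d,p), 33.5 kcal/mol at ωB97X-D/def2-TZVP and 30.2 kcal/mol at ωB97M-V/def2-TZVP.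

B: How far does each move from the level of the geometries?

A: Set against B3LYP-D3(BJ)/def2-SVP, M06-2X/def2-TZVP//B3LYP-D3(BJ)/def2-SVP lowers the barrier, counted from the reactant at its lowest located minimum, by 6.9 kcal/mol, both in electronic energy in the gas phase. Set against B3LYP-D3(BJ)/def2-SVP, ωB97X-D/def2-TZVP//B3LYP-D3(BJ)/def2-SVP lowers the barrier, counted from the reactant at its lowest located minimum, by 4.1 kcal/mol, both in electronic energy in the gas phase.

B: And the remaining one?

A: Set against B3LYP-D3(BJ)/def2-SVP, ωB97X-D/6-311+G(d,p)//B3LYP-D3(BJ)/def2-SVP moves the barrier, counted from the reactant at its lowest located minimum, by 0.4 kcal/mol, which counts as about the same, both in electronic energy in the gas phase.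

B: Where does the step lead?

A: The path has a reaction energy in electronic energy between the minima at the two ends of the path at B3LYP-D3(BJ)/def2-SVP in the gas phase that comes to 29.5 kcal/mol. It also has a reaction energy in electronic energy between the minima at the two ends of the path at ωB97M-V/def2-TZVP//B3LYP-D3(BJ)/def2-SVP in the gas phase that comes to 22.9 kcal/mol.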